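Notes to self on `C=[C:4]([C:5](N)=O)[C:1](C)=[O:2]>>C=[C:4]=[C:1](C)[O:2][C:5](N)=O`. Start with what sits where in `C=[C:4]([C:5](N)=O)[C:1](C)=[O:2]`. C4 is the substituted end of a terminal alkene and carries two carbonyl groups. One is the acetyl group, whose carbonyl carbon is C1, with a methyl group on it and O2 as its oxygen. The other is the primary amide, whose carbonyl carbon is C5, bearing the amino group and its own oxygen. In `C=[C:4]=[C:1](C)[O:2][C:5](N)=O` the amide carbon has left C4 and sits on O2, so the product is an allene with a carbamate oxygen on C1.

Bond bookkeeping from the drawings: C5-O2 forms. C5-C4 breaks. C1-C4 rises to a double bond. C1-O2 drops to a single bond. The methylene end keeps its double bond to C4, and that gives the cumulated pair of double bonds. At the saddle point the reacting atoms C1, O2, C5 and C4 form a ring of four atoms.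

The saddle point and the minima on both sides were optimised at B3LYP-D3(BJ)/def2-SVP in the gas phase; the remaining levels are single points on those structures. Questions to keep open: how high is the barrier for moving the amide carbon across this ring? What does each level give for it? What does the allene cost against the starting enone?

Convention for everything below: energies are given in electronic energy at B3LYP-D3(BJ)/def2-SVP in the gas phase, unless something else is named, and a barrier is counted from the minimum at the reactant end of the path.

Barriers, taken one level after another: keeping the structures of the saddle point and of the minima on both sides as B3LYP-D3(BJ)/def2-SVP gave them, the barrier in electronic energy above the minimum at the reactant end of the path in the gas phase is 74.4 kcal/mol at B3LYP-D3(BJ)/def2-SVP, 73.8 kcal/mol at B3LYP/def2-SVP and 77.2 kcal/mol at M06-2X/def2-TZVP.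

Now the reaction energies. The geometry's own level yields a reaction energy of 31.6 kcal/mol in electronic energy between the minima at the two ends of the path at B3LYP-D3(BJ)/def2-SVP in the gas phase. Next in the list comes a reaction energy of 30.3 kcal/mol in electronic energy between the minima at the two ends of the path at B3LYP/def2-SVP//B3LYP-D3(BJ)/def2-SVP in the gas phase. The third entry is a reaction energy of 27.9 kcal/mol in electronic energy between the minima at the two ends of the path at M06-2X/def2-TZVP//B3LYP-D3(BJ)/def2-SVP in the gas phase.

Then the shifts of the barrier against the geometry's own level, in the same order. For the single point that keeps the basis set, going from B3LYP-D3(BJ)/def2-SVP to B3LYP/def2-SVP//B3LYP-D3(BJ)/def2-SVP, in electronic energy in the gas phase, moves the barrier, counted from the minimum at the reactant end of the path, by 0.6 kcal/mol, which counts as about the same. For the remaining level, going from B3LYP-D3(BJ)/def2-SVP to M06-2X/def2-TZVP//B3LYP-D3(BJ)/def2-SVP, in electronic energy in the gas phase, raises the barrier, counted from the minimum at the reactant end of the path, by 2.8 kcal/mol.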